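I start with what is drawn. The reactant is `COC(OC)/[CH:9]=[CH:4]/[CH2:5][O:1][CH:2]=[CH2:3]`. O1 joins a vinyl group, C2 and C3, to an allyl chain, C5, C4 and C9. C9 also carries the carbon that bears the two methoxy groups. C3 is an unsubstituted methylene end. C5 is a methylene bonded to O1.

Now the product, `COC(OC)[C@@H:9]([CH2:3][CH:2]=[O:1])[CH:4]=[CH2:5]`. C3-C9 forms. O1-C5 breaks. C2-O1 rises to a double bond, which gives the aldehyde. C5-C4 rises to a double bond, which gives the terminal vinyl group. C3-C2 drops to a single bond. C4-C9 drops to a single bond. C9 becomes a stereocentre. The reacting atoms form a ring of six atoms at the transition state, and its shape here is boat.

What would one expect from the structures alone? The forecaster reasoned that a cyclic shift of this kind should pass over one transition state, so the path should run in one stage. It reasoned that the carbon-oxygen cleavage would run ahead of the carbon-carbon closure, because the emerging carbonyl group should support partial cleavage while the new bond should still be long. The forecaster judged that the transition state would be central, since making and breaking should both be partly done and neither should be complete. On the height, the forecaster argued that the boat should cost more than the chair, and that the acetal group at C9 should add somewhat to that.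

Now I walk the path. I fix my terms: by bond order is meant the Wiberg bond order in the IAO basis. On energies, what follows is electronic energy at B3LYP-D3(BJ)/def2-SVP in the gas phase wherever nothing else is named, with each barrier counted from the minimum at the reactant end of the path.

I look at the two ends of the six-atom ring near the start of the stretch, where at 4% of the stretch of the path in which the bonds change the electronic energy at B3LYP-D3(BJ)/def2-SVP in the gas phase is 18.3 kcal/mol above the minimum at the reactant end of the path, with C3-C9 at 2.69 Å (bond order 0.04), O1-C5 at 1.51 Å (0.85).

Where is the top? The transition state comes at 42% of the stretch of the path in which the bonds change. The climb comes out as a 31.3 kcal/mol barrier in electronic energy above the minimum at the reactant end of the path at B3LYP-D3(BJ)/def2-SVP in the gas phase. A single point on the same geometry shows a 37.4 kcal/mol barrier in electronic energy above the minimum at the reactant end of the path at ωB97M-V/def2-TZVP//B3LYP-D3(BJ)/def2-SVP in the gas phase. As to the height, the blind forecast of 33.0 kcal/mol for the barrier in electronic energy above the minimum at the reactant end of the path at B3LYP-D3(BJ)/def2-SVP in the gas phase lies 1.7 kcal/mol over the calculated value and counts as a hit. The blind forecast that the transition state would be central holds: judged by how far the bond changes have come, the transition state is central.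

Which of the two bonds is the more changed at the top? O1-C5 is further along than C3-C9 at the transition state. I check the midpoints of each change: O1-C5 reaches half of its change at 36% of the stretch of the path in which the bonds change, and C3-C9 reaches half of its change at 58% of that stretch. On the sequence: the blind forecast that O1-C5 would change before C3-C9 along the path holds: along the path C3-C9 lags behind O1-C5.

Next I look beyond the top, again at the same two contacts. There at 75% of the stretch of the path in which the bonds change the electronic energy at B3LYP-D3(BJ)/def2-SVP in the gas phase is 20.2 kcal/mol above the minimum at the reactant end of the path, with C3-C9 at 2.03 Å (bond order 0.69), O1-C5 at 2.30 Å (0.09).

One question is left, the number of stages. For the profile as a whole, the blind forecast that the path would run in one stage holds: the path has a single stage.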